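`CC(C)/[CH:6]=[S+:4]/[O-:8].CC(C)(C)[C:7]#[CH:5]>>CC(C)[C@H:6]1[S:4][O:8][CH:5]=[C:7]1C(C)(C)C`

`CC(C)/[CH:6]=[S+:4]/[O-:8].c1ccc([C:7]#[CH:5])nc1>>CC(C)[C@H:6]1[S:4][O:8][CH:5]=[C:7]1c1ccccn1`

As drawn, from left to right, either reaction is a 1,3-dipolar cycloaddition of a sulfine (a thiocarbonyl oxide) to an alkyne.

Same in both: the sulfine and the way it adds. In the sulfine, C6 carries an isopropyl group and a hydrogen and is double-bonded to S4. S4 has the positive formal charge and is singly bonded to O8, which has the negative one. The alkyne is terminal in each case: C5 carries a hydrogen, C7 carries the varied group, and C7-C5 is the triple bond. Two bonds form, C6-C7 and O8-C5: C6, the carbon end of the sulfine, bonds to the substituted alkyne carbon C7, and O8 bonds to the terminal carbon C5. No bond is drawn as breaking. C6-S4 drops to a single bond, and C7-C5 is a double bond in the product. The one change sits on C7: a tert-butyl group in the tert-butyl member, and in the 2-pyridyl member a pyridine ring attached through the carbon next to its nitrogen. The varied group stands directly on an atom of a forming bond, and next to C5. Each product is a neutral five-membered ring running C6, S4, O8, C5, C7, with the varied group still on C7 and the isopropyl group on C6.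

No lower barrier is named where the two lie within 1.0 kcal/mol; no structure is optimised anew for either level: the geometries are those of B3LYP-D3(BJ)/def2-SVP; all barriers here are electronic energies in the gas phase; the two barriers have one kind of zero: the separated molecules.

For the tert-butyl member the barrier at B3LYP-D3(BJ)/def2-SVP is 14.9 kcal/mol, for the 2-pyridyl member it is 7.7 kcal/mol: the 2-pyridyl member has the lower one, by 7.2 kcal/mol.

The tert-butyl member comes to a barrier of 25.9 kcal/mol at ωB97M-V/def2-TZVP, the 2-pyridyl member to one of 19.4 kcal/mol; between the two lies a gap of 6.5 kcal/mol, the 2-pyridyl member being the lower.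

Between B3LYP-D3(BJ)/def2-SVP and ωB97M-V/def2-TZVP the two barriers move by +11.0 kcal/mol (the tert-butyl member) and +11.7 kcal/mol (the 2-pyridyl member); the 2-pyridyl member's barrier less the tert-butyl member's makes a gap of -7.2 kcal/mol before the change and of -6.5 kcal/mol after, a move of 0.7 kcal/mol.

Taking the counted pairs of the class together, 562 pairs of 457 reactions, a gap moves by 0.5 kcal/mol in the median where a barrier moves by 10.3 kcal/mol (sizes alone), and by 1.1 kcal/mol or less in eight pairs of ten; among the 276 pairs with a called gap at B3LYP-D3(BJ)/def2-SVP the order is the same at ωB97M-V/def2-TZVP for 214, the other way round for none and too close to call for 62; this pair is among those counted.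

If a further pair of this class is in question, the gap at ωB97M-V/def2-TZVP is usually found within 1.1 kcal/mol of the gap at B3LYP-D3(BJ)/def2-SVP; the barriers themselves move at least twice as far: 10.3 kcal/mol in the median against 0.5 kcal/mol; how true either level is lies outside these numbers.

For this pair the gap's move is 0.7 kcal/mol: within the 1.1 kcal/mol of eight in ten; the pair's order holds: the 2-pyridyl member has the lower barrier at B3LYP-D3(BJ)/def2-SVP and at ωB97M-V/def2-TZVP.

How often such an estimate holds was counted on some computed cases of the class; for further cases it may hold less often.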